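How close can someone get to the barrier and the transition-state bond lengths of this reaction from the structures alone?

Good question, so let us go through it patiently. Begin with what the forecaster could see: the drawn structures, the bonds that change, and what was being asked. What it could not see was any number from the calculation.

The reaction as drawn is `c1cc(ccc1S(=O)(N1CCC(CC1)[N:3]1C[C@@H](CCC1)C)=O)OC(F)F.[CH3:1][Br:9]>>C[C@@H]1CCC[N@@+:3](C2CCN(S(=O)(=O)c3ccc(OC(F)F)cc3)CC2)([CH3:1])C1.[Br-:9]`. As drawn, the step is a halide displacement at carbon by a tertiary amine. In the substrate, N3 is a ring nitrogen bonded to three carbons. One of those carbons belongs to a second ring, whose own nitrogen carries the sulfonyl group. C1 is the methyl carbon of the bromomethane, and Br9 is its bromine. Between the two sides N3-C1 forms and C1-Br9 breaks, so the neutral reactants give a cation with a positive N3 and a bromide anion.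

The forecaster reasoned that the two neutral partners would separate charge with only their own electrostatics to help. It thought a basic amine and a good leaving group on an open methyl carbon should lower the cost. The incoming methyl group would have to squeeze between ring hydrogens and the second ring. The forecaster judged that these effects would roughly offset each other. It expected the carbon-bromine bond to be well stretched at the saddle point because the charge-separated side would be unfavourable. The forming nitrogen-carbon bond should be fairly short there.

The origin of both geometries and energies is a neural network potential, OrbMol v2. Gas-phase electronic energy is meant, counted from the complex of both partners, unless noted.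

So how high is the climb? The computation yields a barrier of 24.0 kcal/mol. The blind forecast of 17.0 kcal/mol for the barrier lay 7.0 kcal/mol too low. The barrier belongs to one initial conformer.

Now for the transition state. The charges and the Wiberg bond orders stem from GFN2-xTB. The structure carries N3-C1 with a bond order of 0.34 in the transition state and C1-Br9 with a bond order of 0.60.

Lengths come next. Take C1-Br9, the bond that breaks. The optimised structures show C1-Br9 at 1.94 Å at the reactant end and a C1-Br9 distance of 2.42 Å at the transition state. The guess of 2.50 Å for C1-Br9 lay 0.08 Å too long.

Then comes N3-C1, the bond that forms. Computed geometries give N3-C1 at 1.49 Å at the end of the path and an N3-C1 distance of 2.03 Å at the saddle. The guess of 2.10 Å for N3-C1 proved 0.07 Å too long. The potential was built to copy ωB97M-V/def2-TZVPD.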